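What could the forecaster see? It could see the structures, the bonds that change, the level and the medium. It could see no number of the calculation.

What does the drawing show? The step as drawn is `CC(=O)[C:4]1=[CH:8][C@:3]2(C(F)(F)F)[CH:6]=[CH:7][C@H:11]1[C:2](=O)[O:1]2>>O=[C:2]=[O:1].CC(=O)[c:4]1[cH:11][cH:7][cH:6][c:3](C(F)(F)F)[cH:8]1`. As drawn, from left to right, this step is a retro-Diels-Alder loss of carbon dioxide from the bicyclic adduct of a 2-pyrone and an alkyne.

In the reactant, C2 and O1 form a bridge between C11 and C3. C3 bears the trifluoromethyl group and C4 bears the acetyl group. C4-C8 and C7-C6 are drawn double. Two bonds break, C11-C2 and C3-O1. The ring carbons stay behind as the benzene ring of the product, and C2 and O1 leave in carbon dioxide.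

How should the two breaking bonds differ? The forecaster thought C3-O1 the intrinsically weaker bond. It reasoned that the trifluoromethyl group on C3 would oppose positive character at that carbon. It also reasoned, mistakenly, that the acetyl group on C4 would delocalize electron density arriving at C11; the group sits on the middle carbon of the C11-C4-C8 allyl unit and cannot take up that density by resonance. The forecaster concluded that C11-C2 would be the more stretched bond at the transition state, and that C3-O1 would stay elongated but still clearly interacting.

Where on the path should the transition state lie? The forecaster judged that it would be central, since both bonds should already be considerably lengthened there.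

How high should the barrier be? The forecaster reasoned that a benzene ring and carbon dioxide as products would make the step strongly favourable, and that this would keep the barrier down. It argued that breaking two bonds in one step would still cost energy.

Which motion crosses the saddle point? The optimised structure has a single imaginary frequency of 600i cm-1. Of the stretching of the two breaking bonds in the imaginary mode, C11-C2 makes up 54%.

How far have the two bonds stretched? The carbon-carbon bond starts from C11-C2 at 1.55 Å at the reactant end of the path and arrives at C11-C2 at 1.76 Å at the transition state. The forecast of 2.25 Å for C11-C2 came out 0.49 Å too long.

The carbon-oxygen bond comes next. The calculation has C3-O1 at 1.45 Å at the reactant end of the path and C3-O1 at 1.91 Å at the transition state. The forecast of 1.95 Å for C3-O1 came out 0.04 Å too long, which counts as a hit. The guess that C11-C2 would be the more stretched bond did not hold: C3-O1 has stretched more.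

Lengths give way to electrons here. By bond order is meant the Wiberg bond order in the IAO basis, by charge the IAO charge, at B3LYP-D3(BJ)/def2-SVP. How far has each breaking bond come? The bond order of C11-C2 at the transition state, 0.63, is larger than that of C3-O1, 0.44. C11-C2 stands at 31% of its change in bond order at the transition state, and C3-O1 stands at 51% of its change in bond order. At the transition state, C3-O1 is further along than C11-C2.

And the remaining bonds of the bicycle? At C11 the saddle point shows a C11-C7 bond order of 1.12 at the transition state and a C11-C4 bond order of 1.08. At C3 the ring has a C6-C3 bond order of 1.17 and a C3-C8 bond order of 1.15. The two bonds drawn double show a C7-C6 bond order of 1.69 and a C4-C8 bond order of 1.64. The departing carboxyl unit has an O1-C2 bond order of 1.39.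

What is the overall look of the saddle point? On average the two breaking bonds stand at 41% of their change in bond order, with a synchronicity of 0.76 at the transition state. The path has a single stage. The blind forecast that the transition state would be central holds: the transition state is central.

That leaves the energy. Barriers are counted from the minimum at the reactant end of the path; unless something else is named they are given in electronic energy, in the gas phase, at ωB97M-V/def2-TZVP//B3LYP-D3(BJ)/def2-SVP. The step as a whole comes with a -48.5 kcal/mol reaction energy in electronic energy between the minima at the two ends of the path at ωB97M-V/def2-TZVP//B3LYP-D3(BJ)/def2-SVP in the gas phase. Reaching the saddle point takes a barrier in electronic energy above the minimum at the reactant end of the path at ωB97M-V/def2-TZVP//B3LYP-D3(BJ)/def2-SVP in the gas phase that comes to 22.5 kcal/mol. The blind forecast of 28.0 kcal/mol for the barrier in electronic energy above the minimum at the reactant end of the path at ωB97M-V/def2-TZVP//B3LYP-D3(BJ)/def2-SVP in the gas phase came out 5.5 kcal/mol too high.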